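`Br/[CH:8]=[CH:7]/[CH:6]=[CH2:2].COC(=O)[C:5](Br)=[CH2:3]`

Let us begin with the bonds. Two new bonds have to be made, C2-C5 and C8-C3, and nothing is broken outright. On the board we have the diene `Br/[CH:8]=[CH:7]/[CH:6]=[CH2:2]` and its partner `COC(=O)[C:5](Br)=[CH2:3]`. C2 is the methylene end of the diene, and C8 is the end that bears the bromine. In the other molecule, C5 bears both a bromine and the ester group, and C3 is its methylene end. We also note what happens to the double bonds as drawn. C2-C6 drops to a single bond, and C7-C8 drops to a single bond. C5-C3 drops to a single bond too. C6-C7 rises to a double bond. What we draw on the right is `COC(=O)[C@@:5]1(Br)[CH2:2][CH:6]=[CH:7][C@@H:8](Br)[CH2:3]1`, a cyclohexene with two stereocentres, C5 and C8.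

At the saddle point the reacting atoms form a ring of six atoms, the diene is s-cis, and the approach is endo. This geometry, and the minima on both sides, were optimised at B3LYP-D3(BJ)/def2-SVP in the gas phase; every other level we discuss is a single point on those structures.

Now our questions. How high is the barrier at the geometry's own level? What do the other two levels make of the same saddle point? How far does each number stand from the geometry's own?

One convention before any energy goes on the board: barriers are counted from the separated molecules; unless something else is named they are given in electronic energy, in the gas phase, at B3LYP-D3(BJ)/def2-SVP.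

For the geometry's own level we write down a 10.5 kcal/mol barrier in electronic energy above the separated molecules at B3LYP-D3(BJ)/def2-SVP in the gas phase. We keep the functional and exchange the basis set, and the calculation gives a 10.3 kcal/mol barrier in electronic energy above the separated molecules at B3LYP-D3(BJ)/6-31G(d)//B3LYP-D3(BJ)/def2-SVP in the gas phase. Then we return to the original basis set with the other functional, and we find an 8.8 kcal/mol barrier in electronic energy above the separated molecules at PBE0-D3(BJ)/def2-SVP//B3LYP-D3(BJ)/def2-SVP in the gas phase.

The reaction energies get a line of their own on the board. In the same order of levels, we have a reaction energy in electronic energy between the separate, relaxed molecules of the two sides at B3LYP-D3(BJ)/def2-SVP in the gas phase that comes to -49.9 kcal/mol. Next comes a reaction energy in electronic energy between the separate, relaxed molecules of the two sides at B3LYP-D3(BJ)/6-31G(d)//B3LYP-D3(BJ)/def2-SVP in the gas phase that comes to -50.3 kcal/mol. The third entry is a reaction energy in electronic energy between the separate, relaxed molecules of the two sides at PBE0-D3(BJ)/def2-SVP//B3LYP-D3(BJ)/def2-SVP in the gas phase that comes to -58.8 kcal/mol.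

Now the shifts of the barrier against the geometry's own level, same order. In electronic energy in the gas phase, the change from B3LYP-D3(BJ)/def2-SVP to B3LYP-D3(BJ)/6-31G(d)//B3LYP-D3(BJ)/def2-SVP moves the barrier, counted from the separated molecules, by 0.1 kcal/mol, which counts as about the same. In electronic energy in the gas phase, the change from B3LYP-D3(BJ)/def2-SVP to PBE0-D3(BJ)/def2-SVP//B3LYP-D3(BJ)/def2-SVP lowers the barrier, counted from the separated molecules, by 1.6 kcal/mol.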